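`c1ccc([N+:2](=[CH2:9])[O-:5])cc1.O=[N+]([O-])[CH:1]=[CH2:3]>>O=[N+]([O-])[C@H:1]1[O:5][N:2](c2ccccc2)[CH2:9][CH2:3]1`

`c1ccc([N+:2](=[CH2:9])[O-:5])cc1.O=C[CH:1]=[CH2:3]>>O=C[C@@H:1]1[O:5][N:2](c2ccccc2)[CH2:9][CH2:3]1`

One class holds both reactions shown: taken from left to right as drawn, either one is a 1,3-dipolar cycloaddition of a nitrone to an alkene.

One group separates the two structures: the substituent on C1 is a nitro group in the nitro member and a formyl group in the formyl member. The left-hand side of each reaction holds two separate molecules. One of them, common to both members, is the nitrone, in which N2 carries a phenyl group, the oxygen O5 and a double bond to the methylene carbon C9, with a formal positive charge on N2 and a formal negative charge on O5. The other is the alkene, whose double bond joins the methylene carbon C3 to C1. The right-hand side of each reaction is one molecule with a ring of five atoms: O5, N2, C9, C3 and C1. Two bonds are new there, C9-C3 and O5-C1. C9-N2 drops to a single bond, and C3-C1 drops to a single bond. The formal charges on N2 and O5 are gone. The changed group stands directly on C1 on both sides: on the left-hand side at one end of the alkene double bond, on the right-hand side on the ring carbon bonded to O5 and C3. In both members it sits on an atom whose bonds change.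

Structures are not part of the comparison: reactants and products are those of B3LYP-D3(BJ)/def2-SVP, and so are the harmonic frequencies; the four reaction energies are computed at B3LYP-D3(BJ)/def2-SVP for the gas phase; for both members the reaction energy is taken between the separate, relaxed molecules of the two sides, right-hand side less left-hand side; reaction energies are ranked with their signs, the more negative being the lower, and not ranked at 1.0 kcal/mol or less apart; in the free energies the temperature is 298.15 K and each molecule is an ideal gas at 1 atm; both reactions join two molecules into one; the entropy lost with the free motion of two molecules enters only the free energy, with a plus sign.

In electronic energy, -39.9 kcal/mol is computed as the reaction energy of the nitro member, -34.4 kcal/mol as that of the formyl member, so that the nitro member lies 5.5 kcal/mol lower.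

The nitro member has a reaction energy of -22.8 kcal/mol in free energy, the formyl member one of -17.3 kcal/mol, so that the nitro member lies 5.5 kcal/mol lower.

The difference, the formyl member's reaction energy less the nitro member's, is itself a reaction energy: that of a formal exchange, the formyl member's reaction run forwards and the nitro member's run backwards.

On going from electronic energy to free energy the reaction energy of the nitro member shifts by +17.1 kcal/mol, the one of the formyl member by +17.1 kcal/mol: the difference stays at +5.5 kcal/mol, the same to the tenth.

The count for this class covers 286 pairs built from 353 reactions: this change of the kind of energy shifts a reaction energy by 17.5 kcal/mol and the difference within a pair by 0.5 kcal/mol, median sizes; in eight pairs out of ten the difference changes by at most 1.0 kcal/mol; of 195 pairs with a lower member in electronic energy, that member is still the lower in free energy in 174, the other one in none, and the call is too close in 21; that count includes this pair.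

On a further pair from this class, take the difference as it stands in electronic energy and use that value in free energy: eight pairs out of ten stay within 1.0 kcal/mol; the ranking is kept in 174 of 195 ranked pairs; for a single reaction energy the median shift is 17.5 kcal/mol, two times the difference's 0.5 kcal/mol or more; agreement between the two settings is counted; the accuracy of the harmonic treatment is a separate matter.

In this pair the difference is the same to the tenth at both settings, within the rule's 1.0 kcal/mol; the nitro member stays the lower member, in electronic energy and in free energy.

How often such an estimate holds was counted on some computed cases of the class; for further cases it may hold less often.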